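`CO[c:1]1c(=O)o[cH:4][cH:3][cH:5]1.FC(F)(F)[C:9]#[CH:2]>>CO[C@@:1]12C(=O)O[C@@H:4]([CH:3]=[CH:5]1)[C:9](C(F)(F)F)=[CH:2]2`

`O=c1o[cH:4][cH:3][cH:5][c:1]1C(F)(F)F.FC(F)(F)[C:9]#[CH:2]>>O=C1O[C@H:4]2[CH:3]=[CH:5][C@:1]1(C(F)(F)F)[CH:2]=[C:9]2C(F)(F)F`

The two reactions shown share their class: either one, taken from left to right as drawn, is a Diels-Alder reaction of a 2-pyrone with an alkyne.

The single change between the two structures is the group on C1: a methoxy group in the methoxy member, a trifluoromethyl group in the trifluoromethyl member. On the left-hand side of each reaction stand two molecules. One is a pyrone, a six-membered ring of C1, the carbonyl carbon, the ring oxygen, C4, C3 and C5, with the carbonyl carbon bonded to C1 and the ring oxygen bonded to C4. The other, the same in both members, is an alkyne with the triple bond C2-C9, a hydrogen on C2 and a trifluoromethyl group on C9. On the right-hand side stands one molecule, a bicycle with C1 and C4 as bridgeheads, linked by three bridges of two atoms each: the carbonyl carbon and the ring oxygen, C5 and C3, and C2 and C9. Two bonds are new, C1-C2 and C4-C9. No bond between two atoms is gone outright. C1-C5 and C3-C4 each drop to a single bond, C5-C3 rises to a double bond, and the triple bond C2-C9 becomes a double bond. On both sides the changed group sits directly on C1, an atom whose bonds change.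

Lower means further towards the negative; at 1.0 kcal/mol or less apart, two reaction energies are too close to call; the same structures, those optimised in the gas phase, are used in both media; only the medium changes; the reaction energies stay electronic and at B3LYP-D3(BJ)/def2-SVP; one definition serves both members: right-hand side less left-hand side, taken between the separate, relaxed molecules of the two sides.

The methoxy member's reaction energy in the gas phase amounts to -41.0 kcal/mol, the trifluoromethyl member's to -43.9 kcal/mol; the two differ by 2.9 kcal/mol, with the trifluoromethyl member the lower.

For the reaction energy in a conductor-like polarizable continuum model of acetonitrile the calculation returns -37.6 kcal/mol for the methoxy member and -41.4 kcal/mol for the trifluoromethyl member: the trifluoromethyl member is lower in reaction energy by 3.8 kcal/mol.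

On paper, the trifluoromethyl member's reaction forwards and the methoxy member's backwards add up to an exchange, whose energy is the trifluoromethyl member's reaction energy less the methoxy member's.

Between the gas phase and the conductor-like model of acetonitrile the shifts in reaction energy are +3.4 kcal/mol for the methoxy member, +2.5 kcal/mol for the trifluoromethyl member: the difference goes from -2.9 kcal/mol to -3.8 kcal/mol, a change of 0.9 kcal/mol.

The count for this class covers 533 pairs built from 315 reactions: 0.5 kcal/mol is the median size of a difference's change, 2.0 kcal/mol that of a reaction energy's shift; in eight pairs out of ten the change is 0.9 kcal/mol or less; a lower member can be named in the gas phase in 414 pairs: in the conductor-like model of acetonitrile the same member is lower in 383, the other in none, and the call is too close in 31; that count includes this pair.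

If a further pair from the class is to be judged, take the difference in the conductor-like model of acetonitrile to be its value in the gas phase: within 0.9 kcal/mol of that value eight times out of ten; the ranking is kept in 383 of 414 ranked pairs; one reaction energy alone shifts by 2.0 kcal/mol in the median, at least double the 0.5 kcal/mol of a difference; agreement between the two settings is counted; the accuracy of the continuum model is a separate matter.

Held against that rule, this pair's difference changes by 0.9 kcal/mol, within the rule's 0.9 kcal/mol; in the gas phase as in the conductor-like model of acetonitrile, the lower reaction energy belongs to the trifluoromethyl member.

How often such an estimate holds was counted on some computed cases of the class; for further cases it may hold less often.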